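A methyl group and a substituted phenyl ring sit next to the reacting carbons in `C[C:6]1=[CH:10][CH2:8][C:4](c2ccc(C(F)(F)F)cc2)=[CH:3][CH2:1]1>>C[c:6]1[cH:10][cH:8][c:4](-c2ccc(C(F)(F)F)cc2)[cH:3][cH:1]1.[H][H]`. As drawn, from left to right, this step is a loss of dihydrogen from a cyclohexa-1,4-diene to an arene. The six-membered ring of the reactant runs through C1, C3, C4, C8, C10 and C6 and closes back on C1. Its two methylene carbons, C8 and C1, stand opposite each other, with two ring atoms between them on either side. C8 carries H8 and one further hydrogen; its ring neighbours are C10, which bears one hydrogen, and C4, which bears the aryl group. That aryl group is a phenyl ring with a trifluoromethyl group para to its bond to C4. C1 carries H1 and one further hydrogen; its ring neighbours are C3, which bears one hydrogen, and C6, which bears the methyl group. The double bonds of the reactant are drawn at C10-C6 and C3-C4. The H8-C8 bond and the C1-H1 bond break, and the new H8-H1 bond forms between the two departing hydrogens. C8-C10, C8-C4, C6-C1 and C1-C3, drawn single in the reactant, gain double-bond character. In the arene, C8 and C1 each bear one hydrogen.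

A barrier is counted from the reactant at its lowest located minimum; the level is B3LYP-D3(BJ)/def2-SVP throughout, and the kind of energy is electronic; the structures are the gas-phase ones throughout, and a solvent model is laid on them in single-point calculations. The barrier of this step is 46.0 kcal/mol in a conductor-like polarizable continuum model of acetonitrile, 46.3 kcal/mol in the SMD (solvation model based on density) continuum model of acetonitrile, and the shift is +0.3 kcal/mol. Looking at all 117 counted steps of this class, eight of ten shifts lie from +0.2 kcal/mol to +0.3 kcal/mol, around a median of +0.3 kcal/mol; this step belongs to those counted and lies at the upper edge of that span. With a further step of the class in view, the barrier in the SMD model of acetonitrile is estimated as the one in the conductor-like model of acetonitrile plus 0.3 kcal/mol, the margin being 0.1 kcal/mol, the span's greatest distance from the median; such a margin leaves each model's own error aside. Put to this step, the rule gives 46.0 kcal/mol plus 0.3 kcal/mol, or 46.3 kcal/mol: to the tenth the barrier computed in the SMD model of acetonitrile; without the 0.3 kcal/mol of the rule the gap is 0.3 kcal/mol.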